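Which bonds have to be made and broken in `C[Si:9](C)(C)[CH2:6][C:5](c1ccccc1)=[O:3]>>C[Si:9](C)(C)[O:3][C:5](c1ccccc1)=[CH2:6]`, and what sits at the reacting atoms? Si9-O3 has to be made and Si9-C6 has to be broken. The step drawn here, read from left to right, is a 1,3-shift of a silyl group from carbon to oxygen. The reactant `C[Si:9](C)(C)[CH2:6][C:5](=[O:3])c1ccccc1` is a ketone. Its carbonyl carbon C5 carries a double bond to O3, a phenyl ring and the methylene carbon C6. C6 bears two hydrogens and the silicon atom Si9, and Si9 carries three methyl groups. O3 has C5 as its sole neighbour. The product `[CH2:6]=[C:5]([O:3][Si:9](C)(C)C)c1ccccc1` is a silyl enol ether, an isomer of the reactant. O3 now bridges C5 and Si9. Si9 has O3 as its fourth neighbour, beside the three methyl groups. C5 is an alkene carbon that carries the phenyl ring, O3 and a double bond to C6. C6 is a methylene end with two hydrogens, and its neighbour C5 is the one heavy atom bonded to it. C5-O3 drops to a single bond. C6-C5 rises to a double bond. Both levels are run on one set of geometries, from B3LYP-D3(BJ)/def2-SVP; the energies are electronic, in the gas phase; a reaction energy is the difference between the reactant and the product, each at its lowest located minimum. This step's reaction energy reads -6.4 kcal/mol at B3LYP-D3(BJ)/def2-SVP and -9.2 kcal/mol at B3LYP-D3(BJ)/def2-TZVP: a shift of -2.8 kcal/mol. Among the 203 steps counted for this class, the same change of level shifts the reaction energy by -2.5 kcal/mol in the median, by -3.3 kcal/mol to -1.8 kcal/mol in eight of ten; this step is among those counted and lies inside that span. As to a further step of the class, the reaction energy at B3LYP-D3(BJ)/def2-TZVP is estimated as the one at B3LYP-D3(BJ)/def2-SVP less 2.5 kcal/mol, with a margin of 0.8 kcal/mol, as far as that span reaches from the median; the margin is on the shift between the two levels alone, not on how accurate either level is. On this step: -6.4 kcal/mol less 2.5 kcal/mol gives -8.9 kcal/mol; at B3LYP-D3(BJ)/def2-TZVP the calculation gives -9.2 kcal/mol; the difference, 0.3 kcal/mol, is inside the margin.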